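Which bonds have to be made and broken in `[CH:9]#[N+:5][S-:4].C[C:6]#[C:8]C>>C[c:6]1[cH:9][n:5][s:4][c:8]1C`, what stands at the reacting atoms, and how high is the barrier of this step? As drawn, from left to right, this step is a 1,3-dipolar cycloaddition of a nitrile sulfide to an alkyne. Two bonds have to be made, C9-C6 and S4-C8, and no bond has to be broken outright. The triple bonds C9-N5 and C6-C8 each keep their pair of atoms joined, by a ring bond in place of the triple bond. The nitrile sulfide `[CH:9]#[N+:5][S-:4]` is a chain of three heavy atoms: C9, N5 and S4. C9 carries one hydrogen and is tied to N5 by the triple bond. N5 is joined to S4 by a single bond; it bears a formal positive charge, and S4 bears a formal negative charge. The two charges cancel, so the molecule is neutral overall. C9 and S4, the two ends of this chain, are the atoms that take the new bonds. The alkyne `C[C:6]#[C:8]C` has its triple bond between C6 and C8. C6 and C8 each carry one methyl group and no hydrogen, so the two alkyne carbons are alike as drawn, and either of them can bond to C9 with the same product as the outcome. New in the product `C[c:6]1[cH:9][n:5][s:4][c:8]1C` is a five-membered ring of three carbons, one nitrogen and one sulfur, closed by C9-C6 and S4-C8. C9 still bears its hydrogen, C6 and C8 their methyl groups, and the formal charges on N5 and S4 are gone. Electronic energies in the gas phase, barriers from the separated molecules; both levels on geometries from B3LYP-D3(BJ)/def2-SVP. From M06-2X/def2-TZVP to ωB97M-V/def2-TZVP this step's barrier goes from 14.9 kcal/mol to 13.9 kcal/mol: by -1.0 kcal/mol. The 298 steps of its class computed alike show -1.8 kcal/mol in the median for that change, eight of ten between -2.5 kcal/mol and -1.2 kcal/mol: this step lies over the upper end of that span. What to allow for on a next step of this class computed alike: 0.7 kcal/mol around the barrier at M06-2X/def2-TZVP with the class's median added, as in eight of ten or more of these steps. This step's own sum, 13.1 kcal/mol, misses its barrier at ωB97M-V/def2-TZVP by 0.8 kcal/mol: more than the allowance.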